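`C[CH:11]1OC(N)[C:8]1=O.[NH3:10]>>C[CH2:11]OC(N)[C:8](=O)[NH2:10]` is the first reaction, and `N=[C:12](N)[NH2:7].C/[CH:2]=[CH:6]\N>>[H]/N=[C:12](/N)[CH:2](C)[CH:6](N)[NH2:7]` is the second reaction. The labels in each drawing mark the atoms whose bonds change, and each label belongs to its own drawing.

The first reaction starts from the ring ketone `C[CH:11]1OC(N)[C:8]1=O` and ammonia, `[NH3:10]`. Read round the ring: C11, the ring oxygen, a carbon with an amino group, then C8, and back to C11. That makes a four-membered ring of three carbons and one oxygen. C11 also carries a methyl group and one hydrogen. C8 is the ketone carbon, with a double bond to an oxygen outside the ring. Ammonia brings N10 with three hydrogens on it, and one of these is H10.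

Two bonds break. Inside the ring, C11-C8 breaks, and the ring opens between the carbon with the methyl group and the ketone carbon. On ammonia, N10-H10 breaks. Two bonds form in their place: C8-N10 joins the nitrogen to the ketone carbon, and C11-H10 puts the hydrogen on the carbon that has been cut from C8.

The product `C[CH2:11]OC(N)[C:8](=O)[NH2:10]` is an open chain. C8 was a ketone carbon at the start and is an amide carbon at the end, with its oxygen still in place and N10 attached. C11 is now the methylene carbon of an ethyl group, and H10 sits on it. The former ring oxygen is an ether oxygen between that ethyl group and the carbon with the amino group, and that carbon stays bonded to C8.

All barriers here stand at ωB97M-V/def2-TZVP on geometries from B3LYP-D3(BJ)/def2-SVP in the gas phase; each barrier is counted from the separated molecules.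

Temperature 298.15 K; zero-point and thermal terms from a frequency calculation at B3LYP-D3(BJ)/def2-SVP.

From electronic energy to free energy, the first reaction's barrier in kcal/mol reads 51.1 (electronic energy), 51.0 (zero-point energy added), 49.6 (enthalpy), 61.3 (free energy, harmonic, 1 atm), 59.4 (free energy, low modes after Grimme, 1 M).

The second reaction starts from guanidine, `N=[C:12](N)[NH2:7]`, and the alkene `C/[CH:2]=[CH:6]\N`. In guanidine, C12 carries three nitrogens: one joined by a double bond and two amino groups, of which one is N7. In the alkene, C2 and C6 are joined by a double bond. C2 bears a methyl group and C6 bears an amino group.

Two bonds form here, C2-C12 and C6-N7, and one breaks, C12-N7. C6-C2 drops to a single bond. The nitrogen N7 thus leaves the guanidine carbon and ends up on the alkene carbon that already held an amino group, while the guanidine carbon takes up C2 as its new neighbour.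

The product `[H]/N=[C:12](/N)[CH:2](C)[CH:6](N)[NH2:7]` has a new carbon-carbon bond between the two partners. C12 keeps its double bond to nitrogen and its remaining amino group, and its third neighbour is C2. C2 holds the methyl group and one hydrogen. C6 holds two amino groups, N7 and the one drawn on it from the start, and N7 still has both of its hydrogens.

The second reaction's barrier in kcal/mol: electronic energy 52.8; with zero-point energy 54.1; enthalpy 52.8; free energy (harmonic, 1 atm) 68.0; free energy (low modes after Grimme, 1 M) 65.9.

At 298.15 K a move of the standard state from 1 atm to 1 M takes 1.9 kcal/mol (RT ln 24.46) off both free-energy barriers: two molecules become one saddle point in each reaction.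

The low modes' treatment after Grimme moves the first reaction's barrier by about 0.0 and the second's by about -0.1 kcal/mol in the last step, apart from the standard state.

In both reactions the reacting atoms form a ring of four atoms at the transition state, and in both a new bond from carbon to nitrogen forms. The two drawings part in much else. The ring ketone opens, and a carbon-carbon bond breaks there; guanidine and the alkene hold no ring, and a carbon-carbon bond forms between them. A carbon-nitrogen bond breaks on the guanidine side, and none breaks on the ammonia side.

The bonds to hydrogen sit in one drawing alone. With ammonia, H10 passes from N10 to C11. With guanidine, every hydrogen stays on the atom that carries it, and the atom that moves is N7, from C12 to C6.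

Read side by side, one or more of the bonds that form or break in the first reaction end at a hydrogen atom, in the second reaction none does; both start from two molecules and end as one; the two are paired because their electronic barriers lie within 5.0 kcal/mol, their heavy atoms within three, they share no molecule and are not of one class.

The second reaction's barrier is the higher in both: by 1.7 kcal/mol in electronic energy and by 6.5 kcal/mol in free energy (low modes after Grimme, 1 M), a gap wider by 4.8 kcal/mol.

Zero-point energy changes the first reaction's barrier less the second's by -1.4, the step to enthalpy by -0.1, the step to free energy by -3.5 and the last step by +0.2 kcal/mol; a plus raises the first reaction's barrier against the second's.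

No other step moves the gap as far as the step to free energy does; among pairs of this kind (a hydrogen at the changing bonds in one reaction alone; both from two molecules to one) chosen as this one is, computed alike, in which one step leads at all, it is that step in 42 of every 100.

From enthalpy to free energy (harmonic, 1 atm) the second reaction's barrier shifts by +15.2 and the first reaction's by +11.7 kcal/mol; 3.5 kcal/mol lies between the two steps, and the higher one is the second reaction's.

The first reaction: translation +10.1, rotation +3.2, vibrations -1.6 kcal/mol: together the step of +11.7 kcal/mol from enthalpy to free energy (harmonic, 1 atm).

Of the second reaction's step of +15.2 kcal/mol from enthalpy to free energy (harmonic, 1 atm), translation gives +10.8, rotation +6.0, the vibrations -1.6 kcal/mol.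

Of the two parts of this step, only in the motion of whole molecules (translation and rotation) do the two reactions differ by more than 0.5 kcal/mol: by 3.5 kcal/mol; not in the vibrations; in 82 of 100 pairs of this kind in which this step leads the larger of the two differences comes from the motion of whole molecules.

In this pair, as in 67 of 100 of its kind, the lower zero-point step is that of the reaction with a hydrogen among the atoms whose bonds form or break; here every pair of the kind is counted, whichever step leads, and only the two zero-point steps are compared.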